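A: Start with the groups beside each axis, and leave the energies for later.

B: Agreed, though the origin of the data comes first. Both geometries and energies were taken from OrbMol v2 (a neural network potential).

A: Then take `O=S(C)(NC(=O)C[CH2:5][c:7]1[c:3](-[c:2]2[cH:4]ccc[c:1]2Cl)[n:6]n(c1)-c1ccc(Cl)cc1)=O`, molecule A, a pyrazole ring bonded through C3-C2 to a chlorinated phenyl ring. Its ring nitrogen carries a further chlorophenyl ring, and a side chain ending in an acyl sulfonamide hangs off the pyrazole. Of the four atoms beside the axis of molecule A, C7 bears a methylene carbon, N6 is bare, C1 bears a chlorine and C4 bears a hydrogen. Going through the plane brings C7 of molecule A past C4 and N6 past C1.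

B: Next comes `c1cc(ccc1-n1nccc1)CNC(C[c:12]1[c:15](-[c:11]2[c:10](ccc[c:13]2Cl)[Cl:14])[n:9]oc1C)=O`, molecule B, an isoxazole ring bonded through C11-C15 to a chlorinated phenyl ring. A methyl group sits on the isoxazole, and an amide chain leads out to a benzyl group bearing a pyrazole ring. Around C11-C15 of molecule B, C13 bears a chlorine, C10 bears a chlorine, N9 is bare and C12 bears a methylene carbon. In the flat form of molecule B C10 lines up with N9, and C13 with C12.

A: Last is `[c:18]1(-[c:21]2[c:19](cc(c[cH:17]2)Cl)Cl)[n:20]c(c(n[c:22]1[CH2:23]C)NC(CC)CC)F`, molecule C, a pyrazine ring bonded through C18-C21 to a chlorinated phenyl ring. The pyrazine also carries an ethyl group, a fluorine and a branched alkylamino group. Around C18-C21 of molecule C, C19 bears a chlorine, C17 bears a hydrogen, C22 bears a methylene carbon and N20 is bare. Going through the plane brings C22 of molecule C past C17 and N20 past C19.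

B: The step, each time, is a turn about the bond linking two aromatic rings, by way of the flat form.

A: How do the barriers rank across this set?

B: Start with the level of the data. The potential aims to copy ωB97M-V with def2-TZVPD.

A: Which zero do the energies use?

B: Gas-phase electronic energy is meant, measured from the starting minimum. The path of the first entry crosses a saddle point 6.3 kcal/mol above the start for molecule A. One starting conformer of each molecule was followed.

A: And the other entries?

B: The path then crosses a saddle point 13.2 kcal/mol above the start for molecule C, and the last entry is a 22.5 kcal/mol barrier for molecule B.

A: What do the geometries read along the way, taking them in that sequence?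

B: The twist about C3-C2 of molecule A reads 5° at the top, against about 80° at the outset and about 65° at the finish. On the edge where C7 of molecule A faces C4, the closest contact at the top is H5···H4 at 1.94 Å. End minus start of molecule A comes to 0.2 kcal/mol, and the two count as level. The twist about C18-C21 of molecule C is about 80° at the outset, 2° at the top and about 70° at the finish. Where C22 of molecule C passes C17, the nearest approach is H23···H17 at 1.77 Å. The end of molecule C lies at 0.2 kcal/mol against the start, which counts as level. At the outset the twist of one ring against the other of molecule B is about 70°, at the top 6°, at the finish about 70°. Where C10 of molecule B passes N9, Cl14···N9 closes to 2.73 Å at the top. The end minus the start of molecule B comes to 0.0 kcal/mol, and the two count as level.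

A: Each molecule has a single computed saddle point here, and more may exist.

B: And the ranking, set out in full?

A: From the lowest barrier to the highest the order is molecule A, molecule C, molecule B.

B: A caution belongs beside that list. The molecules differ in more than the groups beside the axis.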